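The groups on the reacting atoms can be read straight off the drawing: `FC(F)(F)/[C:4]([CH:1]=[CH2:5])=[CH:6]\COC/[CH:3]=[CH:9]/C(F)(F)F>>FC(F)(F)[C:4]1=[CH:1][CH2:5][C@H:9](C(F)(F)F)[C@H:3]2COC[C@@H:6]12`. A trifluoromethyl group sits on C4 and another on C9, and a chain of methylene, ether oxygen and methylene links C6 to C3.

As drawn, from left to right, this step is an intramolecular Diels-Alder reaction.

What has to change? Two new bonds form, C5-C9 and C6-C3. C1-C4 rises to a double bond, while C5-C1, C4-C6 and C9-C3 each drop to a single bond. The drawn product has a six-membered carbon ring fused to a five-membered ring that holds the oxygen.

How high should the climb be? The forecaster reasoned that the trifluoromethyl group on C9 should lower the barrier relative to an unactivated alkene. It thought the group on C4 would work the opposite way and make the pairing somewhat mismatched. It expected the short tether to constrain the approach. The forecaster argued that reaching the folded diene from an extended form should cost some energy. The forecaster expected a barrier somewhat above that of a simple activated intermolecular pair. And how much energy should the step release? The forecaster reasoned that turning two pi bonds into two sigma bonds should make the step strongly exothermic; it thought that the fused five-membered ring and the eclipsing in the framework would give some of that gain back.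

A barrier needs its terms stated before it can be a number, and here the level is ωB97M-V/def2-TZVP//B3LYP-D3(BJ)/def2-SVP in the gas phase and the energies are given in electronic energy, unless something else is named; a barrier is counted from the reactant at its lowest located minimum. The calculation finds a barrier of 23.0 kcal/mol in electronic energy above the reactant at its lowest located minimum at ωB97M-V/def2-TZVP//B3LYP-D3(BJ)/def2-SVP in the gas phase. The blind forecast of 26.0 kcal/mol for the barrier in electronic energy above the reactant at its lowest located minimum at ωB97M-V/def2-TZVP//B3LYP-D3(BJ)/def2-SVP in the gas phase came out 3.0 kcal/mol too high.

Is that bare number the one to quote? Vibrational zero-point motion is the next thing to ask about, and it brings a barrier of 23.6 kcal/mol in electronic energy with zero-point energy above the reactant at its lowest located minimum at ωB97M-V/def2-TZVP//B3LYP-D3(BJ)/def2-SVP in the gas phase. Thermal terms come next, with a barrier of 22.5 kcal/mol in enthalpy above the reactant at its lowest located minimum at ωB97M-V/def2-TZVP//B3LYP-D3(BJ)/def2-SVP in the gas phase. The step up to free energy yields a barrier of 25.8 kcal/mol in free energy (harmonic, 1 atm) above the reactant at its lowest located minimum at ωB97M-V/def2-TZVP//B3LYP-D3(BJ)/def2-SVP in the gas phase.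

How are the soft vibrations to be counted? The treatment of low modes after Grimme places each vibration's entropy between that of a harmonic oscillator and that of a free rotor, the softer the vibration the closer to the rotor, and it leaves zero-point energy and enthalpy harmonic. That treatment brings a barrier of 25.0 kcal/mol in free energy (low modes after Grimme, 1 atm) above the reactant at its lowest located minimum at ωB97M-V/def2-TZVP//B3LYP-D3(BJ)/def2-SVP in the gas phase.

What of the standard state? The calculation reports a barrier of 25.8 kcal/mol in free energy (harmonic, 1 M) above the reactant at its lowest located minimum at ωB97M-V/def2-TZVP//B3LYP-D3(BJ)/def2-SVP in the gas phase. Beside it stands a barrier of 25.0 kcal/mol in free energy (low modes after Grimme, 1 M) above the reactant at its lowest located minimum at ωB97M-V/def2-TZVP//B3LYP-D3(BJ)/def2-SVP in the gas phase.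

Where does the step lead? The path closes with a -44.8 kcal/mol reaction energy in electronic energy between the minima at the two ends of the path at B3LYP-D3(BJ)/def2-SVP in the gas phase. Next stands a -48.1 kcal/mol reaction energy in electronic energy between the minima at the two ends of the path at ωB97M-V/def2-TZVP//B3LYP-D3(BJ)/def2-SVP in the gas phase. The step also has a -48.1 kcal/mol reaction energy in electronic energy between the separate, relaxed molecules of the two sides at ωB97M-V/def2-TZVP//B3LYP-D3(BJ)/def2-SVP in the gas phase. The blind forecast of -33.0 kcal/mol for the reaction energy in electronic energy between the separate, relaxed molecules of the two sides at ωB97M-V/def2-TZVP//B3LYP-D3(BJ)/def2-SVP in the gas phase came out 15.1 kcal/mol too high.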